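`c1ccc([C:2]#[N+:9][S-:3])cc1.COC[C:8]#[CH:1]>>COC[c:8]1[c:2](-c2ccccc2)[n:9][s:3][cH:1]1`

`c1ccc([C:2]#[N+:9][S-:3])cc1.Cl[C:8]#[CH:1]>>Cl[c:8]1[c:2](-c2ccccc2)[n:9][s:3][cH:1]1`

The pair shown is made of two reactions of a single class: each time, from left to right as drawn, a 1,3-dipolar cycloaddition of a nitrile sulfide to an alkyne.

One change separates the two structures: the methoxymethyl group of the methoxymethyl member is a chloro group in the chloro member. Left-hand side, in both members: two separate molecules. One is the nitrile sulfide, with a phenyl ring on C2, a triple bond C2-N9, and N9 bonded to S3, a formal plus charge on N9 and a formal minus charge on S3. The other is the alkyne, with the triple bond C8-C1, a hydrogen on C1 and the varied group on C8. Right-hand side, in both members: one molecule with a five-membered ring. The ring runs C1, C8, C2, N9, S3 and back to C1. New bonds: C2-C8 forms and S3-C1 forms. Nothing drawn breaks. C2-N9 and C8-C1 are drawn triple on the left-hand side and double in the ring. The formal charges on N9 and S3 are gone. The varied group sits on C8 on each side, directly on an atom whose bonds change. On the right-hand side C8 is a ring carbon between C2 and C1. The methoxymethyl member holds its group there through a methylene carbon, which carries the oxygen; the chloro member has the chlorine on C8 itself.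

Lower means further towards the negative; at 1.0 kcal/mol or less apart, two reaction energies are too close to call; reactants and products keep their gas-phase structures, and the solvent model is applied to these in a single-point calculation; a reaction energy is, for both members, the difference between the separate, relaxed molecules of the two sides, left-hand side subtracted from right-hand side; what is compared throughout is the electronic reaction energy at B3LYP-D3(BJ)/def2-SVP.

For the reaction energy in the gas phase the calculation returns -81.6 kcal/mol for the methoxymethyl member and -83.4 kcal/mol for the chloro member: the chloro member is lower in reaction energy by 1.8 kcal/mol.

The methoxymethyl member has a reaction energy of -79.6 kcal/mol in a conductor-like polarizable continuum model of toluene, the chloro member one of -81.9 kcal/mol; the difference comes to 2.3 kcal/mol, and the lower value belongs to the chloro member.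

Subtracting the methoxymethyl member's reaction energy from the chloro member's gives the energy of a formal exchange: the chloro member's reaction forwards, the methoxymethyl member's backwards.

The step from the gas phase to the conductor-like model of toluene changes the reaction energy of the methoxymethyl member by +2.0 kcal/mol and that of the chloro member by +1.5 kcal/mol; the difference reads -1.8 kcal/mol in the gas phase and -2.3 kcal/mol in the conductor-like model of toluene and so changes by 0.5 kcal/mol.

The count for this class covers 434 pairs built from 325 reactions: by size, reaction energies shift by 1.8 kcal/mol in the median and differences change by 0.2 kcal/mol; eight in ten differences change by no more than 0.5 kcal/mol; 229 pairs can be ranked in the gas phase, and in the conductor-like model of toluene the ranking is unchanged in 209, reversed in none and lost, as too close, in 20; this pair was itself counted for the class.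

In the case of one more pair from this class, estimate the difference in the conductor-like model of toluene by the one in the gas phase; eight times out of ten the two lie within 0.5 kcal/mol; the ranking is kept in 209 of 229 ranked pairs; one reaction energy alone shifts by 1.8 kcal/mol in the median, at least double the 0.2 kcal/mol of a difference; the counts compare one setting with the other and give no verdict on the continuum model.

In this pair the difference changes by 0.5 kcal/mol, within the rule's 0.5 kcal/mol; the chloro member stays the lower member, in the gas phase and in the conductor-like model of toluene.

How often such an estimate holds was counted on some computed cases of the class; for further cases it may hold less often.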